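`CC(C)(C)/[CH:8]=[CH:9]/[CH2:2][SiH:6](C)C>>CC(C)(C)[C@H:8]([SiH:6](C)C)[CH:9]=[CH2:2]`

`CC(C)C/[CH:8]=[CH:9]/[CH2:2][SiH:6](C)C>>CC(C)C[C@H:8]([CH:9]=[CH2:2])[SiH:6](C)C`

As drawn, from left to right, either reaction is a 1,3-silyl shift of an allylsilane.

The single change between the two structures is the alkyl group on C8: the tert-butyl member carries a tert-butyl group there, the isobutyl member an isobutyl group. In the tert-butyl member, C8 is bonded to a carbon that bears three methyl groups. In the isobutyl member, C8 is bonded to a methylene carbon, and this is joined to a carbon with two methyl groups and one hydrogen. The rest of the chain is common to both reactants: C8 and C9 are joined by a trans double bond, C9 is bonded to the methylene carbon C2, and C2 carries the silicon atom Si6, which bears two methyl groups and one hydrogen. In both reactions Si6-C8 forms and Si6-C2 breaks, so the silicon atom ends on C8 in place of C2. C2-C9 rises to a double bond and C9-C8 drops to a single bond. The changed group thus stands on an atom that gains a bond, and none of its own bonds forms or breaks as drawn. Each product carries a vinyl group, made up of C9 and C2, on C8, which also bears one hydrogen, the dimethylsilyl group and the member's alkyl group; C8 is a stereocentre, drawn as a single enantiomer.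

The two barriers have one kind of zero: the reactant at its lowest located minimum; which barrier is the lower is said only for gaps over 1.0 kcal/mol; every barrier below is an electronic energy in the gas phase; the geometries come from B3LYP-D3(BJ)/def2-SVP for both levels. At M06-2X/def2-TZVP, the tert-butyl member has a barrier of 49.0 kcal/mol and the isobutyl member one of 47.7 kcal/mol; the isobutyl member's is the lower by 1.3 kcal/mol. At ωB97M-V/def2-TZVP one finds a barrier of 49.9 kcal/mol for the tert-butyl member and of 48.9 kcal/mol for the isobutyl member; the gap, 1.0 kcal/mol, is too close to call. From M06-2X/def2-TZVP to ωB97M-V/def2-TZVP the tert-butyl member's barrier moves by +0.9 kcal/mol and the isobutyl member's by +1.2 kcal/mol: the gap (the isobutyl member's barrier less the tert-butyl member's) goes from -1.3 kcal/mol to -1.0 kcal/mol and so moves by 0.3 kcal/mol. Over 245 counted pairs, made of 186 reactions of this class, barriers move by 1.4 kcal/mol in the median, gaps by 0.2 kcal/mol, each taken without its sign; in eight of ten pairs the gap moves by 0.6 kcal/mol at most; of the 153 pairs whose gap is called at M06-2X/def2-TZVP, the order is kept at ωB97M-V/def2-TZVP by 140, turned round by none and too close to call for 13; this pair is one of those counted. Turning to a further pair of the class, the gap at M06-2X/def2-TZVP stands for the gap at ωB97M-V/def2-TZVP, give or take 0.6 kcal/mol in eight cases of ten; against a gap's 0.2 kcal/mol, a barrier's own median move is 1.4 kcal/mol: twice as much or more; the 0.6 kcal/mol comes from the spread of the gaps' moves and holds nothing of the error of either level. This pair's gap moves by 0.3 kcal/mol, within the 0.6 kcal/mol that eight of ten keep; the isobutyl member has the lower barrier at M06-2X/def2-TZVP; at ωB97M-V/def2-TZVP the two are too close to call.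

How often such an estimate holds was counted on some computed cases of the class; for further cases it may hold less often.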